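Which bonds have to be made and broken, by their atom labels, in `C/[N:4]=[CH:6]/[CH:1]=[C:9](/c1cc(F)cc(F)c1)[CH3:3]>>C[NH:4]/[CH:6]=[CH:1]\[C:9](c1cc(F)cc(F)c1)=[CH2:3]`? H3-N4 has to be made, and H3-C3 has to be broken.

The step drawn here, read from left to right, is a [1,5] sigmatropic shift of hydrogen from a methyl group, cis to the imine carbon and facing the lone pair of nitrogen, to the nitrogen of a 1-azadiene, giving a dienamine.

What does the reactant carry at the atoms that react? N4 is double-bonded to C6 and bears a methyl group. C6 and C1 each bear one hydrogen and are joined by a single bond. C1 is double-bonded to C9. C9 bears the methyl carbon C3 and a phenyl ring with two fluorine atoms, meta to each other. C3 holds H3 and two other hydrogens.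

What is new in the product? The former H3 now stands on N4, which bears the former H3, the methyl group and C6. C3 is a methylene end on C9. C3-C9 rises to a double bond, and C1-C6 rises to a double bond. C9-C1 drops to a single bond, and C6-N4 drops to a single bond.

Gas phase, electronic energies, barriers from the reactant at its lowest located minimum; the geometries come from B3LYP-D3(BJ)/def2-SVP.

This step's barrier is 26.9 kcal/mol at B3LYP-D3(BJ)/def2-SVP and 29.3 kcal/mol at B3LYP-D3(BJ)/def2-TZVP: it moves by +2.4 kcal/mol. That move has a median of +1.8 kcal/mol in its class (193 steps computed alike) and runs from +1.5 kcal/mol to +2.7 kcal/mol in eight of ten: this step lies inside that span. The barrier at B3LYP-D3(BJ)/def2-TZVP of a next step computed alike is estimated by its barrier at B3LYP-D3(BJ)/def2-SVP with the class's median added, give or take 0.9 kcal/mol: of the steps counted, eight of ten or more bear that out. Before anything is added, this step's two barriers stand 2.4 kcal/mol apart; once the median is added the distance is 0.6 kcal/mol (the sum: 28.7 kcal/mol): within the allowance. This step is itself among the 193 steps counted.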